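Let us put the step on the board: `N(c1c(c[n:4]c2c(cnn21)C)C(N)=O)c1ccccc1.[CH3:3][Cl:2]>>c1ccccc1Nc1n2ncc(c2[n+:4](cc1C(=O)N)[CH3:3])C.[Cl-:2]`. We read the reactant side. N4 is a ring nitrogen with no substituent; its neighbours are a ring carbon bearing hydrogen and the fusion carbon shared by the two rings. Beyond that hydrogen-bearing carbon stands the carbon with the carboxamide group, and the fusion carbon has the methyl-bearing ring carbon as a neighbour. C3 carries three hydrogens and Cl2. Between the two sides, N4-C3 forms and C3-Cl2 breaks; in the product N4 bears a formal positive charge, and chloride is a separate anion.

The drawing shows a substitution of halide by the ring nitrogen of a pyridine-type heteroarene.

We want a number for this step, and several can be quoted for one saddle point. How high is it? In which kind of energy do we quote it, and what serves as the zero?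

For the board we take the setting: gas-phase electronic energy, with barriers counted from the separate molecules, if nothing else is said. The neural network potential OrbMol v2 provided energies and coordinates. In the calculation this step carries a 32.0 kcal/mol barrier above the isolated molecules, in electronic energy. The barrier is that of one initial conformer.

Now we leave bare electronic energy for free energy. The treatment of low modes after Grimme gives each vibration an entropy between that of a harmonic oscillator and that of a free rotor, closer to the rotor the softer the vibration, while zero-point energy and enthalpy stay harmonic. With that treatment, the barrier from the isolated molecules rises by 11.7 kcal/mol once free energy (298 K and 1 atm, low modes treated after Grimme) is used instead of electronic energy. The same saddle point then carries a 43.7 kcal/mol barrier above the separate molecules, in free energy.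

What if the two partners are counted as a pair? For the pair the calculation gives a 34.6 kcal/mol barrier above the complex of the two partners, in electronic energy. Put side by side, from the complex of the two partners the electronic barrier is 2.6 kcal/mol higher than from the separate molecules. Free energy for the pair comes to a 37.3 kcal/mol barrier above the complex of the two partners, in free energy. The potential was trained to match ωB97M-V with def2-TZVPD.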